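The question is how far along its path the saddle point of this step stands, and where that position lies among the steps of its class.

As drawn in `F[C:4][F:3].CC[C:5]#[C:6]c1ccc(C(C)=O)cc1>>CC[C:5]1=[C:6](c2ccc(C(C)=O)cc2)[C@:4]1(F)[F:3]`, two fluorine atoms sit on C4, one of them labelled F3, and C4 carries no other group. C5 bears an ethyl group, whose methylene carbon is its direct neighbour. C6 bears a phenyl ring, and that ring carries an acetyl group para to C6. The direct neighbour of C6 is therefore a carbon of the ring. No hydrogen sits on C4, C5 or C6.

The step drawn here, read from left to right, is an addition of a singlet carbene to an alkyne (a cyclopropene forms).

The carbene `F[C:4][F:3]` is one carbon, C4, joined to two fluorine atoms and to nothing else, and it has no formal charge as drawn. The alkyne `CC[C:5]#[C:6]c1ccc(C(C)=O)cc1` holds its triple bond between C5 and C6. The same molecule is also a ketone through its acetyl group, and that group stands outside the drawn change. The product `CCC1=C(c2ccc(C(C)=O)cc2)C1(F)F` is the cyclopropene named above.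

Now the bonds, read from the two sides of the arrow. Two bonds form, C4-C5 and C4-C6. C5-C6 drops to a double bond. No bond breaks as drawn. The two fluorine atoms stay on C4, the ethyl group stays on C5, and the substituted phenyl ring stays on C6.

The ring drawn in the product has three atoms. Its members are C4, C5 and C6. C4 goes from two drawn bonds in the carbene to four in the product: two to fluorine, one to C5 and one to C6. The alkyne is unsymmetrical as drawn, and the two new bonds differ at their ends: C4-C5 ends on the carbon with the ethyl group, and C4-C6 ends on the carbon with the substituted phenyl ring. Every atom of the two reactants appears in the product, and one molecule of carbene and one of alkyne give one molecule of product.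

A bond's progress is the share made of its change in Wiberg bond order from end to end of the path; the energies, electronic, in the gas phase, at B3LYP-D3(BJ)/def2-SVP, count from the complex of the two partners. The barrier comes to 5.0 kcal/mol, the reaction energy to -50.7 kcal/mol. The saddle point in numbers: C4-C5 2.05 Å (bond order 0.34) and C4-C6 2.52 Å (bond order 0.23). On the mean the two forming bonds have come 27% of their way at the saddle point; the 45 steps of its class computed alike show a median of 26%, eight of ten between 18% and 31%: this step lies inside that span. Cut in two at their median reaction energy, -66.8 kcal/mol, these steps part so: the more downhill half has its saddle points at a median of 26%, the other half at 24%: 2 points apart, the more downhill half the further along, but step by step the tie runs the other way (a correlation of +0.56 between reaction energy and progress): in this class the two halves do not part clearly; this step is of the less downhill half. Three classes, computed alike and ordered by their median reaction energies, each with that median and, behind it, the median of how far the bonds have come at its saddle points: this step's class, 45 steps: -66.8 kcal/mol, 26%; a 1,3-dipolar cycloaddition of an azimine to an alkene, 45 steps: -26.9 kcal/mol, 39%; a [1,5]-sigmatropic hydrogen shift, 508 steps: -3.4 kcal/mol, 49%. A next step of this step's class has 8 points to allow for around the class's median: eight of ten or more of its steps keep within that.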